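The diene `[CH2:6]=[CH:3][C:7](=[CH2:5])Br` carries a bromine atom on C7, one of its two inner carbons; the other inner carbon, C3, bears only hydrogen, and the two ends, C5 and C6, are methylene carbons. In the alkene `CO/[CH:2]=[CH:4]/C=O` the double bond C4-C2 has a methoxy group on C2 and an aldehyde group on C4, on opposite sides of the double bond as drawn. The labelled reaction is `Br[C:7]([CH:3]=[CH2:6])=[CH2:5].CO/[CH:2]=[CH:4]/C=O>>CO[C@H:2]1[CH2:5][C:7](Br)=[CH:3][CH2:6][C@@H:4]1C=O`.

Reading the product against the two starting molecules gives the bookkeeping. C6-C4 forms and C5-C2 forms, so the methylene end next to the bromine-bearing carbon is joined to the methoxy-bearing carbon, and the other methylene end to the carbon with the aldehyde group. C6-C3 drops to a single bond, C7-C5 drops to a single bond and C4-C2 drops to a single bond, while C3-C7 rises to a double bond. The product `CO[C@H]1CC(Br)=CC[C@@H]1C=O` is a cyclohexene with bromine on its double bond and with the methoxy and aldehyde groups on neighbouring ring carbons. At the saddle point the reacting atoms form a ring of six atoms, the diene is s-cis, and the approach is endo.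

All stationary points, the saddle point and the minima on both sides, were optimised at B3LYP-D3(BJ)/def2-SVP in the gas phase; every other level enters as a single point on those structures. How high is the barrier at the level of the geometries, and how does the number differ when the other levels are applied to the same structures? How does the reaction energy come out at each of them?

A convention is needed before any energy: barriers are counted from the separated molecules; unless something else is named they are given in electronic energy, in the gas phase, at B3LYP-D3(BJ)/def2-SVP. For this cycloaddition the optimisation level yields a barrier of 16.7 kcal/mol in electronic energy above the separated molecules at B3LYP-D3(BJ)/def2-SVP in the gas phase. The accompanying quantity for the whole step is a reaction energy of -37.7 kcal/mol in electronic energy between the separate, relaxed molecules of the two sides at B3LYP-D3(BJ)/def2-SVP in the gas phase.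

The other double-zeta basis comes next. The single points there give a barrier of 16.2 kcal/mol in electronic energy above the separated molecules at B3LYP-D3(BJ)/6-31G(d)//B3LYP-D3(BJ)/def2-SVP in the gas phase, beside a reaction energy of -37.8 kcal/mol in electronic energy between the separate, relaxed molecules of the two sides at B3LYP-D3(BJ)/6-31G(d)//B3LYP-D3(BJ)/def2-SVP in the gas phase. As for the difference, set against B3LYP-D3(BJ)/def2-SVP, B3LYP-D3(BJ)/6-31G(d)//B3LYP-D3(BJ)/def2-SVP moves the barrier, counted from the separated molecules, by 0.4 kcal/mol, which counts as about the same, both in electronic energy in the gas phase.

With the triple-zeta basis, the calculation finds a barrier of 21.2 kcal/mol in electronic energy above the separated molecules at B3LYP-D3(BJ)/def2-TZVP//B3LYP-D3(BJ)/def2-SVP in the gas phase. Its companion is a reaction energy of -29.5 kcal/mol in electronic energy between the separate, relaxed molecules of the two sides at B3LYP-D3(BJ)/def2-TZVP//B3LYP-D3(BJ)/def2-SVP in the gas phase. Set against B3LYP-D3(BJ)/def2-SVP, B3LYP-D3(BJ)/def2-TZVP//B3LYP-D3(BJ)/def2-SVP raises the barrier, counted from the separated molecules, by 4.5 kcal/mol, both in electronic energy in the gas phase.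

The remaining level keeps the triple-zeta basis. Here the result is a barrier of 23.4 kcal/mol in electronic energy above the separated molecules at ωB97M-V/def2-TZVP//B3LYP-D3(BJ)/def2-SVP in the gas phase, along with a reaction energy of -39.6 kcal/mol in electronic energy between the separate, relaxed molecules of the two sides at ωB97M-V/def2-TZVP//B3LYP-D3(BJ)/def2-SVP in the gas phase. Set against B3LYP-D3(BJ)/def2-SVP, ωB97M-V/def2-TZVP//B3LYP-D3(BJ)/def2-SVP raises the barrier, counted from the separated molecules, by 6.8 kcal/mol, both in electronic energy in the gas phase.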